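In `[N-:5]=[N+:2]=[O:4].CC(C)N1C(=O)[CH:7]=[CH:6]C1=O>>CC(C)N1C(=O)[C@@H:7]2[O:4][N:2]=[N:5][C@@H:6]2C1=O` the bonds to make are O4-C7 and N5-C6, while O4-N2 and C7-C6 each drop to a single bond. The step drawn here, read from left to right, is a 1,3-dipolar cycloaddition of nitrous oxide to an alkene. Nitrous oxide is the three-atom partner, drawn as the chain N5, N2, O4 with double bonds along it. N5 is the terminal nitrogen and carries the formal minus charge, N2 is the central nitrogen and carries the formal plus, and O4 is the terminal oxygen, formally neutral. The other partner is a maleimide: a five-membered ring made of the imide nitrogen, two carbonyl carbons and the alkene carbons C7 and C6. An isopropyl group sits on the ring nitrogen. Besides the double bond between them, C7 and C6 each bear one hydrogen and one carbonyl carbon, and as drawn the two are equivalent. O4 goes to C7 and N5 goes to C6, so the two ends of the three-atom chain reach the two alkene carbons. N2 takes on no new partner and stays between O4 and N5. No bond breaks outright: the chain stays intact, and C7 and C6 stay bonded to each other. N5-N2 is drawn double on both sides. The product has a new five-membered ring, C7, O4, N2, N5, C6, fused to the imide ring along C7-C6. C7 now bears O4 and C6 bears N5, each keeping its hydrogen and its carbonyl carbon, and both are stereocentres as drawn. The formal charges of nitrous oxide are gone in the product. Barriers from the separated molecules, in electronic energy, in the gas phase, on geometries optimised at B3LYP-D3(BJ)/def2-SVP. At B3LYP-D3(BJ)/def2-SVP this step's barrier is 24.3 kcal/mol, at B3LYP-D3(BJ)/def2-TZVP 27.6 kcal/mol: a move by +3.3 kcal/mol. In its class, 75 steps computed alike, the same change comes to +3.5 kcal/mol in the median and to between +3.0 kcal/mol and +4.0 kcal/mol in eight of ten: this step lies inside that span. Add the class's median to a barrier at B3LYP-D3(BJ)/def2-SVP: in eight of ten or more of these steps the sum lay within 0.5 kcal/mol of the barrier at B3LYP-D3(BJ)/def2-TZVP; on a next step of the class allow for as much. Tried on this step: 27.8 kcal/mol expected, 27.6 kcal/mol found at B3LYP-D3(BJ)/def2-TZVP: off by 0.2 kcal/mol, inside the allowance.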